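The diene `CO[C:8]([CH:6]=[CH2:3])=[CH2:7]` carries a methoxy group on the inner carbon C8, which is joined to the methylene end C7. The other inner carbon, C6, is joined to the methylene end C3. The aldehyde `c1cncc(C[CH:2]=[O:1])c1` has a methylene group on its carbonyl carbon C2, and that methylene group carries the pyridine ring. The product `CO[C:8]1=[CH:6][CH2:3][C@H:2](Cc2cccnc2)[O:1][CH2:7]1` holds a six-membered ring of O1, C2, C3, C6, C8 and C7, with the methoxy group on C8.

The step drawn here, read from left to right, is a hetero-Diels-Alder reaction of a diene with a heterodienophile.

Two bonds form in the same step, C3-C2 and C7-O1. C6-C8 rises to a double bond, while C3-C6, C8-C7 and C2-O1 each drop to a single bond. At the saddle point the reacting atoms form a ring of six atoms, and the arrangement is exo.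

From the structures one would expect a sluggish addition. The forecaster reasoned that the carbonyl is a poorer partner than an activated alkene. With no acid to polarize it, the climb should be hard. The forecaster reasoned that the step trades pi bonds for sigma bonds, one of them a strong carbon-oxygen bond. The step should then be clearly downhill. The forecaster thought that the enol ether conjugation lost and the new ring temper that gain, but was mistaken about that loss: the product is still an enol ether, and it is the diene conjugation that is lost.

What the word barrier refers to needs fixing before any number enters. Here the level is ωB97M-V/def2-TZVP//B3LYP-D3(BJ)/def2-SVP in the gas phase, energies are told in electronic energy and a barrier is measured from the separated molecules, save where something else is named. The calculation gives a 29.2 kcal/mol barrier at ωB97M-V/def2-TZVP//B3LYP-D3(BJ)/def2-SVP in the gas phase, in electronic energy, above the separated molecules. On this climb, the blind forecast of 25.0 kcal/mol for the barrier in electronic energy above the separated molecules at ωB97M-V/def2-TZVP//B3LYP-D3(BJ)/def2-SVP in the gas phase turned out 4.2 kcal/mol too low.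

The same saddle point and minima can be carried to other levels. Keeping the structures of the saddle point and of the minima on both sides as B3LYP-D3(BJ)/def2-SVP gave them, the barrier in electronic energy above the separated molecules in the gas phase is 22.8 kcal/mol at B3LYP-D3(BJ)/def2-SVP, 28.0 kcal/mol at M06-2X/6-311+G(d,p), 29.6 kcal/mol at ωB97X-D/def2-TZVP and 29.2 kcal/mol at ωB97M-V/def2-TZVP. Two of these values can be set against the level of the geometries. Going from B3LYP-D3(BJ)/def2-SVP to M06-2X/6-311+G(d,p)//B3LYP-D3(BJ)/def2-SVP, in electronic energy in the gas phase, raises the barrier, counted from the separated molecules, by 5.2 kcal/mol. Likewise, going from B3LYP-D3(BJ)/def2-SVP to ωB97X-D/def2-TZVP//B3LYP-D3(BJ)/def2-SVP, in electronic energy in the gas phase, raises the barrier, counted from the separated molecules, by 6.8 kcal/mol.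

The medium is the last variation, with two media under two continuum models each. At B3LYP-D3(BJ)/def2-SVP, in electronic energy, a conductor-like polarizable continuum model of toluene in place of the gas phase raises the barrier, counted from the separated molecules, by 1.2 kcal/mol. At B3LYP-D3(BJ)/def2-SVP, in electronic energy, the SMD (solvation model based on density) continuum model of toluene in place of the gas phase moves the barrier, counted from the separated molecules, by 1.0 kcal/mol: the two values count as about the same. The second medium comes next. At B3LYP-D3(BJ)/def2-SVP, in electronic energy, a conductor-like polarizable continuum model of acetonitrile in place of the gas phase raises the barrier, counted from the separated molecules, by 2.3 kcal/mol. At B3LYP-D3(BJ)/def2-SVP, in electronic energy, the SMD (solvation model based on density) continuum model of acetonitrile in place of the gas phase raises the barrier, counted from the separated molecules, by 2.0 kcal/mol.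

There remains the place where the step leads. The step ends with a reaction energy of -19.4 kcal/mol at ωB97M-V/def2-TZVP//B3LYP-D3(BJ)/def2-SVP in the gas phase, in electronic energy, between the minima at the two ends of the path. The path also carries a reaction energy of -17.1 kcal/mol at B3LYP-D3(BJ)/def2-SVP in the gas phase, in electronic energy, between the minima at the two ends of the path. The two sides show a reaction energy of -28.2 kcal/mol at ωB97M-V/def2-TZVP//B3LYP-D3(BJ)/def2-SVP in the gas phase, in electronic energy, between the separate, relaxed molecules of the two sides. The blind forecast of -19.0 kcal/mol for the reaction energy in electronic energy between the separate, relaxed molecules of the two sides at ωB97M-V/def2-TZVP//B3LYP-D3(BJ)/def2-SVP in the gas phase turned out 9.2 kcal/mol too high.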